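What does exchanging the trifluoromethyl group of `CC[C:3](C)=[N+:9]=[N-:8].FC(F)(F)C[C:2]#[CH:5]>>CC[C@:3]1(C)[N:9]=[N:8][C:2](CC(F)(F)F)=[CH:5]1` for the methoxycarbonyloxy group of `CC[C:3](C)=[N+:9]=[N-:8].COC(=O)OC[C:2]#[CH:5]>>CC[C@:3]1(C)[N:9]=[N:8][C:2](COC(=O)OC)=[CH:5]1` do to the barrier and the transition state of this ring closure?

Two bonds have to be made, C3-C5 and N8-C2, and as drawn none is broken outright. C3-C5 joins the carbon that carries the ethyl and methyl groups to the terminal alkyne carbon. N8-C2 joins the end nitrogen to the inner alkyne carbon. Around these two, C3-N9 drops to a single bond, and C5-C2, drawn triple in the reactant, is drawn double in the product. C3, N9, N8, C2 and C5 end up in a ring of five atoms.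

The reactant `CCC(C)=[N+]=[N-]` is common to both reactions, and its partner is `[CH:5]#[C:2]CC(F)(F)F` in one and `[CH:5]#[C:2]COC(=O)OC` in the other. C2 carries a methylene carbon in both. The varied group hangs on that methylene: it stands two bonds away from C2 and on no atom that gains a bond.

Does a change at that distance reach the barrier at all? Does it touch N8-C2, the forming bond at the carbon nearest the group, and C3-C5 at the far end of the alkyne? And does it alter where the step ends?

The setting, unless another is named: electronic energy, ωB97M-V/def2-TZVP//B3LYP-D3(BJ)/def2-SVP, the gas phase, with a barrier measured from the separated molecules. Turning to the barriers of the two reactions, from the trifluoromethyl member to the methoxycarbonyloxy member the barrier in electronic energy above the separated molecules at ωB97M-V/def2-TZVP//B3LYP-D3(BJ)/def2-SVP in the gas phase goes down by 2.4 kcal/mol, from 10.3 kcal/mol to 7.9 kcal/mol.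

Now the two transition states, bond by bond. The bond to ask about at the start is N8-C2, at the carbon that carries the methylene; then comes C3-C5, at the terminal carbon. By bond order is meant the Wiberg bond order in the IAO basis, at B3LYP-D3(BJ)/def2-SVP. How long are these two bonds in each member, how far have they come, and how evenly?

The two members are about the same in the C3-C5 distance, the N8-C2 distance, the mean share of their change in bond order that the two forming bonds have made and the synchronicity, all at the transition state. As for the position along the path, the transition state is early in both members.

At the end of the step stands the ring product, and here the reaction energy in electronic energy between the separate, relaxed molecules of the two sides at ωB97M-V/def2-TZVP//B3LYP-D3(BJ)/def2-SVP in the gas phase for the trifluoromethyl member, -62.0 kcal/mol, is higher than that for the methoxycarbonyloxy member, -63.6 kcal/mol.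

One comparison remains, on the method used for the geometries: the barrier in electronic energy above the separated molecules at B3LYP-D3(BJ)/def2-SVP in the gas phase for the methoxycarbonyloxy member, 4.7 kcal/mol, is lower than that for the trifluoromethyl member, 7.4 kcal/mol.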